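`COc1ccc([C:4](=[O:9])/[CH:1]=[C:8](/C(F)(F)F)[O:7][SiH3:2])cc1`

C4 bears a phenyl ring with a methoxy group para to the point of attachment, C8 bears a trifluoromethyl group, and C1, the carbon between them, bears a single hydrogen. O9 is the oxygen on C4 and O7 the oxygen on C8, and a silyl group with three hydrogens stands on O7.

The reaction as drawn is `COc1ccc([C:4](=[O:9])/[CH:1]=[C:8](/C(F)(F)F)[O:7][SiH3:2])cc1>>COc1ccc(/[C:4]([O:9][SiH3:2])=[CH:1]/[C:8](C(F)(F)F)=[O:7])cc1`.

On the left of the arrow, O9 is double-bonded to C4, C1 is double-bonded to C8, and O7 carries silicon; C4 and O7 stand cis across that double bond. On the right, silicon stands on O9, O7 is a carbonyl oxygen on C8, and the double bond lies between C4 and C1, with O9 and C8 cis across it. The carbon skeleton is unchanged: the aryl ring, the chain of C4, C1 and C8, and the trifluoromethyl group stay joined as they were. Reactant and product are isomers, and each has one carbonyl group and one silylated enol oxygen.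

What travels is silicon, from one oxygen to the other, across a chain of three carbons. In this one step O9-Si2 forms and O7-Si2 breaks. The link to silicon is a silicon-oxygen bond on both sides of the arrow, at a different oxygen. Along the chain, the double bond to oxygen passes from the aryl end to the trifluoromethyl end, and the carbon-carbon double bond shifts with it. How high is the saddle point that carries silicon between the two oxygens?

No structure was relaxed in a solvent: each number there rests on single points at the gas-phase geometries and is set against the gas phase; energies are electronic, at B3LYP-D3(BJ)/def2-SVP, the barrier counted from the minimum at the reactant end of the path; 0.5 kcal/mol or less counts as about the same. In the calculation, the transfer of silicon from O7 to O9 has a barrier of 5.6 kcal/mol in the gas phase. For acetonitrile, the conductor-like model lowers the barrier by 1.2 kcal/mol; SMD lowers it by 1.5 kcal/mol. For toluene, the conductor-like model lowers the barrier by 0.6 kcal/mol; SMD lowers it by 0.6 kcal/mol. Of the two solvents in the conductor-like model, acetonitrile gives the lower barrier, by 0.6 kcal/mol. By charge is meant the IAO charge. The labelled atoms are the silicon Si2, the oxygens O7 and O9, and the chain carbons C4, C1 and C8; at them O9-Si2 forms, O7-Si2 breaks, C4-C1 rises to a double bond, C8-O7 rises to a double bond, O9-C4 drops to a single bond and C1-C8 drops to a single bond. The labelled atoms bear about as much charge, whatever its sign, at the transition state as at the reactant end of the path. Of every 100 steps computed alike whose labelled atoms bear about as much charge, signs aside, at the transition state, acetonitrile in the conductor-like model lowers the barrier in 46, leaves it about the same in 36 and raises it in 18: this step is one of the 46 with the lower barrier; in SMD acetonitrile lowers this step's barrier.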